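Bonds to make and break in `C/C=[C:4](/N)[C:8](C)(O)[C-:3]=[NH2+:9]>>C/C=[C:4](N)\[C:3]([NH2:9])=[C:8](/C)O`: C3-C4 forms and C8-C4 breaks. Alongside those, C3-N9 drops to a single bond and C3-C8 rises to a double bond.

Reading the left side: C8 has four neighbours, namely C3, C4, a methyl carbon and the hydroxyl oxygen. C3 carries the formal negative charge, N9 carries the formal positive charge, and the two are doubly bonded. C4 holds an amino group and a double bond to the carbon with the other methyl group. Reading the right side: C4 keeps both of those and is now bonded to C3, C3 also holds N9 as an amino nitrogen, and C8 keeps its methyl and hydroxyl groups. Neither formal charge is left. So C4 has shifted, with everything on it, from C8 to C3.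

Note for later: the saddle point and the minima on both sides were optimised at B3LYP-D3(BJ)/def2-SVP, in gas phase, and every other level here is a single point on those geometries. At the saddle point, three of the four labelled atoms form a ring, C3, C4 and C8, and C3-N9 lies outside it. Open questions: how high is the barrier for this shift, how far does the number differ from level to level, and what does the reaction energy do across the same levels?

Convention for everything below: the level is B3LYP-D3(BJ)/def2-SVP in the gas phase and the energies are given in electronic energy, unless something else is named; a barrier is counted from the minimum at the reactant end of the path. The calculation on the optimised structures gives a barrier in electronic energy above the minimum at the reactant end of the path at B3LYP-D3(BJ)/def2-SVP in the gas phase that comes to 26.8 kcal/mol. A single point on those structures comes out with a barrier in electronic energy above the minimum at the reactant end of the path at B3LYP/def2-SVP//B3LYP-D3(BJ)/def2-SVP in the gas phase that comes to 26.4 kcal/mol. The second single point brings a barrier in electronic energy above the minimum at the reactant end of the path at M06-2X/def2-TZVP//B3LYP-D3(BJ)/def2-SVP in the gas phase that comes to 27.1 kcal/mol. The third has a barrier in electronic energy above the minimum at the reactant end of the path at ωB97M-V/def2-TZVP//B3LYP-D3(BJ)/def2-SVP in the gas phase that comes to 29.0 kcal/mol.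

Now the product end of the path. The optimised structures have a reaction energy of -37.5 kcal/mol in electronic energy between the minima at the two ends of the path at B3LYP-D3(BJ)/def2-SVP in the gas phase. The single points, in the same sequence, start with a reaction energy of -37.5 kcal/mol in electronic energy between the minima at the two ends of the path at B3LYP/def2-SVP//B3LYP-D3(BJ)/def2-SVP in the gas phase. Next comes a reaction energy of -36.6 kcal/mol in electronic energy between the minima at the two ends of the path at M06-2X/def2-TZVP//B3LYP-D3(BJ)/def2-SVP in the gas phase. The third has a reaction energy of -34.3 kcal/mol in electronic energy between the minima at the two ends of the path at ωB97M-V/def2-TZVP//B3LYP-D3(BJ)/def2-SVP in the gas phase.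

Back to the barrier, for the differences, level by level. At B3LYP-D3(BJ)/def2-SVP, in electronic energy, the D3(BJ) dispersion term moves the barrier, counted from the minimum at the reactant end of the path, by 0.3 kcal/mol, which counts as about the same. Next, set against B3LYP-D3(BJ)/def2-SVP, M06-2X/def2-TZVP//B3LYP-D3(BJ)/def2-SVP moves the barrier, counted from the minimum at the reactant end of the path, by 0.3 kcal/mol, which counts as about the same, both in electronic energy in the gas phase. Finally, set against B3LYP-D3(BJ)/def2-SVP, ωB97M-V/def2-TZVP//B3LYP-D3(BJ)/def2-SVP raises the barrier, counted from the minimum at the reactant end of the path, by 2.2 kcal/mol, both in electronic energy in the gas phase.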